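`C1CC1[C:3]#[N+:7][O-:5].COC[C:2]#[CH:1]>>COC[c:2]1[c:3](C2CC2)[n:7][o:5][cH:1]1`

`CC[C:3]#[N+:7][O-:5].COC[C:2]#[CH:1]>>CC[c:3]1[n:7][o:5][cH:1][c:2]1COC`

The two reactions drawn here belong to one class: read from left to right, each is a 1,3-dipolar cycloaddition of a nitrile oxide to an alkyne.

In the cyclopropyl member and the ethyl member alike, the alkyne partner is the same molecule, a terminal alkyne: C1 carries a hydrogen, C2 carries a methoxymethyl group, and a triple bond joins the two carbons. The other partner in each reaction is a nitrile oxide, in which C3 is triple-bonded to N7, N7 bears the formal positive charge, and O5, bonded to N7, bears the formal negative charge. Two bonds form in each reaction: C3-C2 joins the nitrile oxide carbon to the alkyne carbon that carries the methoxymethyl group, and O5-C1 joins the oxygen to the alkyne carbon that carries the hydrogen. No bond breaks as drawn; C3-N7 and C2-C1 are triple bonds in the reactants and ring bonds in the products. The one group that is changed stands directly on C3, an atom that gains a bond: a three-membered carbon ring in the cyclopropyl member, a two-carbon chain in the ethyl member. The products are isoxazoles, rings of five atoms in the sequence O5, N7, C3, C2, C1. In each product, the varied group on C3 and the methoxymethyl group on C2 stand on adjacent ring atoms, and C1 carries its hydrogen.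

No structure is optimised anew for either level: the geometries are those of B3LYP-D3(BJ)/def2-SVP; the zero of both barriers is the separated molecules; which barrier is the lower is said only for gaps over 1.0 kcal/mol; every barrier below is an electronic energy in the gas phase.

At B3LYP-D3(BJ)/def2-SVP one finds a barrier of 9.5 kcal/mol for the cyclopropyl member and of 8.4 kcal/mol for the ethyl member, a gap of 1.1 kcal/mol with the ethyl member as the lower.

At B3LYP-D3(BJ)/def2-TZVP, the cyclopropyl member has a barrier of 12.1 kcal/mol and the ethyl member one of 12.2 kcal/mol: 0.1 kcal/mol apart, and so too close to call.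

The cyclopropyl member's barrier moves by +2.6 kcal/mol from B3LYP-D3(BJ)/def2-SVP to B3LYP-D3(BJ)/def2-TZVP, the ethyl member's by +3.8 kcal/mol; taken as the ethyl member's barrier less the cyclopropyl member's, the gap is -1.1 kcal/mol at B3LYP-D3(BJ)/def2-SVP and +0.1 kcal/mol at B3LYP-D3(BJ)/def2-TZVP, a move of 1.2 kcal/mol.

Among 101 counted pairs that 82 reactions of the class form, the median size of a barrier's move is 2.5 kcal/mol, that of a gap's move 0.3 kcal/mol; 0.8 kcal/mol or less holds for eight of ten gaps; counted over the 51 pairs whose gap is called at B3LYP-D3(BJ)/def2-SVP: the same order at B3LYP-D3(BJ)/def2-TZVP in 43, the other order in none, too close to call in 8; the count holds this pair too.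

Turning to a further pair of the class, what the gap is at B3LYP-D3(BJ)/def2-SVP serves as the estimate at B3LYP-D3(BJ)/def2-TZVP, and 0.8 kcal/mol is what eight of ten keep within; against a gap's 0.3 kcal/mol, a barrier's own median move is 2.5 kcal/mol: twice as much or more; how true either level is lies outside these numbers.

For this pair the gap's move is 1.2 kcal/mol: beyond the 0.8 kcal/mol of eight in ten; the order of the two is called at B3LYP-D3(BJ)/def2-SVP and too close to call at B3LYP-D3(BJ)/def2-TZVP.

How often such an estimate holds was counted on some computed cases of the class; for further cases it may hold less often.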